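We draw `c1c[c:3](ccc1Br)-[c:6]1cs/[c:8]([n:2]1-[c:1]1[cH:7]cc(Cl)c[c:9]1[N+:4]([O-])=O)=N\NC(COc1nccnc1)=O`, compound P, and walk in from its pyrazine end: an ether oxygen, a methylene, an amide carbonyl, then two nitrogens in a row, the second double-bonded to C8 of a five-membered ring holding sulfur. From C8 we step to the ring nitrogen N2, and N2-C1 carries us onto a benzene ring with a chlorine and a nitro group. Beside it we draw `[N+:16]([O-])(=O)[c:15]1[c:14](-[c:18]2[cH:11]c(n[n:17]2-[c:12]2ccccc2)/C=C/[C@@H]2C(CCC=C2C)(C)C)[cH:13]ccc1`, compound Q, and walk in from the cyclohexene end, past its three methyl groups and along an alkene link to a pyrazole, then on through C11 to C18, where C14-C18 reaches a benzene ring with a nitro group. Each shows a biaryl-type turn through the plane. Both axes tie a five-membered ring to a nitro-bearing benzene ring, with the nitro group on the carbon beside the axis. They part at the five-membered end, where compound P uses the ring nitrogen N2 and compound Q uses the ring carbon C18. Both energies and geometries rest on OrbMol v2 (a neural network potential). We begin with compound P and put a finger on N2-C1. Next to the axis of compound P, C8 bears a nitrogen substituent, C6 bears an aryl ring, C7 bears a hydrogen and C9 bears a nitro group. At the transition state C6 of compound P faces C7 and C8 faces C9, and at the saddle point, where C6 of compound P meets C7, C3···H7 is down to 2.26 Å. At the transition state the angle between the two ring planes of compound P comes to 11°; it is about 60° at the start and about 60° at the end. The group joined through C6-C3 of compound P turns as well, and the group joined through C9-N4 of compound P turns as well. The scale is gas-phase electronic energy, from the starting minimum. We read a barrier of 21.3 kcal/mol for compound P. One starting conformer of each molecule was followed. Counted from the start, the final form of compound P is 1.5 kcal/mol higher. The potential was fitted to ωB97M-V in def2-TZVPD. Now our finger moves to the pyrazole side of the board. Around C14-C18 of compound Q, C13 bears a hydrogen, C15 bears a nitro group, C11 bears a hydrogen and N17 bears an aryl ring. At the transition state C15 of compound Q faces C11 and C13 faces N17, and where C15 of compound Q passes C11, the nearest approach is N16···H11 at 2.31 Å. The angle between the two ring planes of compound Q reads 0° at the saddle point, against about 60° at the start and about 60° at the end. The group joined through C15-N16 of compound Q turns as well, and N17-C12 of compound Q turns as well on the way. We read an 8.4 kcal/mol barrier for compound Q. Each molecule has a single computed saddle point here, and more may exist. The end minus the start of compound Q is 0.0 kcal/mol, too little to call one the lower. Which of the two climbs higher? The barrier of compound P is 12.9 kcal/mol higher than that of compound Q. Out at the ends, compound P keeps its pyrazine chain and bromophenyl ring, while compound Q keeps its cyclohexene and phenyl ring. The molecules differ in more than the groups next to the axis.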